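Student: What happens to this four-membered ring, atom by atom, and what do two calculations make of the step?

Tutor: Start with the groups in the drawing, `C=[C:2]1[O:3][C:9](=O)[C@:1]1(C)c1ccoc1>>C=[C:2]=[O:3].C[C:1](c1ccoc1)=[C:9]=O`. C1 carries a methyl group and a furan ring, and it is bonded to C2 and to C9. C2 carries an exocyclic methylene group, and C9 carries a carbonyl oxygen.

As drawn, from left to right, this step is a [2+2] cycloreversion of a 4-alkylidene beta-lactone to two ketenes.

The reactant is a ring of four atoms, C1, C2, O3 and C9. O3 links C2 to C9, and with the carbonyl oxygen on C9 it makes up an ester group inside the ring. C1 is drawn as a stereocentre with a defined configuration. One product, `C=[C:2]=[O:3]`, is the unsubstituted ketene, in which C2 stands between the methylene carbon and O3. The other product, `C[C:1](c1ccoc1)=[C:9]=O`, is a ketene with C1 as its substituted end and C9 bonded to C1 and to the carbonyl oxygen. C1 bears no stereo mark there. Two bonds of the ring break: C1-C2 is lost, and C9-O3 is lost. C1-C9 rises to a double bond. O3-C2 rises to a double bond.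

One set of geometries, optimised at B3LYP-D3(BJ)/def2-SVP, serves both levels; reaction energies are differences between the separate, relaxed molecules of the two sides; the comparison is of electronic energies in the gas phase.

At B3LYP/def2-SVP this step's reaction energy is 21.6 kcal/mol; at B3LYP-D3(BJ)/def2-SVP it is 26.8 kcal/mol: the reaction energy shifts by +5.2 kcal/mol.

Within the class, over 54 counted steps, the median shift is +3.9 kcal/mol and eight of ten fall between +3.2 kcal/mol and +5.5 kcal/mol; this step, one of those counted, lies inside that span.

With a further step of this class in hand, its reaction energy at B3LYP/def2-SVP plus 3.9 kcal/mol stands for the one at B3LYP-D3(BJ)/def2-SVP, allowing 1.6 kcal/mol, as far as that span reaches from the median; the margin tells how well the one level can stand in for the other in this class, not how accurate either is.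

This step by the rule: 21.6 kcal/mol plus 3.9 kcal/mol comes to 25.5 kcal/mol; at B3LYP-D3(BJ)/def2-SVP the calculation gives 26.8 kcal/mol, 1.3 kcal/mol away, inside the margin.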